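`CC/[C:2](=[N:8]\C)[O:5][c:1]1ccccc1>>CC[C:2]([N:8](C)[c:1]1ccccc1)=[O:5]`

`C/[N:8]=[C:2](\c1ccco1)[O:5][c:1]1ccccc1>>C[N:8]([C:2](c1ccco1)=[O:5])[c:1]1ccccc1`

Taken from left to right as drawn, the one reaction is a Chapman rearrangement and so is the other.

The ethyl member and the 2-furyl member share one reacting core, labelled alike in the two drawings: a phenyl ring attached through C1, the atoms O5, C2 and N8, and a methyl group on N8. On the left-hand side of each reaction stands an imidate: the phenyl ring is bonded through C1 to O5, O5 is singly bonded to C2, and C2 is doubly bonded to N8. On the right-hand side of each stands a tertiary amide, in which C2 is a carbonyl carbon and N8 carries three carbon substituents: C2, C1 and the methyl carbon. The new bond on the right-hand side is C1-N8, which forms; C1-O5 breaks. O5-C2 rises to a double bond, and C2-N8 drops to a single bond. The one group that is changed stands on C2. In the ethyl member it is an open chain of two carbons, joined to C2 through its methylene carbon. In the 2-furyl member it is a five-membered ring of four carbons and one oxygen, joined to C2 through the ring carbon next to that oxygen. On both sides of both reactions this group sits directly on C2, an atom whose bonds change. On the left-hand side O5 stands between C2 and C1; on the right-hand side N8 stands between them.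

Lower means more negative or less positive, and a lower member is named only where the two differ by more than 1.0 kcal/mol; the four numbers rest on the structures optimised in the gas phase; a reaction energy is, for both members, the difference between the reactant and the product, each at its lowest located minimum, left-hand side subtracted from right-hand side; what is compared throughout is the electronic reaction energy at B3LYP-D3(BJ)/def2-SVP. In the gas phase, -22.1 kcal/mol is computed as the reaction energy of the ethyl member, -20.6 kcal/mol as that of the 2-furyl member: a difference of 1.5 kcal/mol, and the ethyl member lies lower. In a conductor-like polarizable continuum model of acetonitrile the reaction energy of the ethyl member is -23.4 kcal/mol and that of the 2-furyl member -22.3 kcal/mol: the ethyl member is lower in reaction energy by 1.1 kcal/mol. Run the 2-furyl member's reaction forwards and the ethyl member's backwards, on paper: the energy of that exchange is the 2-furyl member's reaction energy less the ethyl member's. The shifts from the gas phase to the conductor-like model of acetonitrile are -1.3 kcal/mol (the ethyl member) and -1.7 kcal/mol (the 2-furyl member); the difference between the two changes by 0.4 kcal/mol, from +1.5 kcal/mol to +1.1 kcal/mol. For 178 pairs from 132 reactions of the class, one reaction energy shifts by 1.3 kcal/mol and a pair's difference by 0.3 kcal/mol (median sizes); in eight pairs out of ten the difference changes by 0.9 kcal/mol at most; a lower member can be named in the gas phase in 67 pairs: in the conductor-like model of acetonitrile the same member is lower in 47, the other in 1, and the call is too close in 19; this pair is part of that count. For a pair of the class that was not counted, carry the difference in the gas phase over unchanged; eight times out of ten the difference in the conductor-like model of acetonitrile lies within 0.9 kcal/mol of that; the ranking is kept in 47 of 67 ranked pairs; for a single reaction energy the median shift is 1.3 kcal/mol, two times the difference's 0.3 kcal/mol or more; agreement between the two settings is counted; the accuracy of the continuum model is a separate matter. For this pair the rule is off by 0.4 kcal/mol, a miss within the 0.9 kcal/mol that covers eight pairs in ten; in the gas phase as in the conductor-like model of acetonitrile, the lower reaction energy belongs to the ethyl member.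

How often such an estimate holds was counted on some computed cases of the class; for further cases it may hold less often.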